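What does the barrier of this step read in two kinds of calculation, and what do I allow for on a next step of its kind?

Read the groups off the drawing first: in `C[C@]12C[C@H]1[O:8][CH2:5]2>>C[C@]12C[C@H]1[O+:8]=[C-:5]2.[H][H]`, C5 is a ring methylene carbon bearing H5a and H5b, and its two heavy neighbours are O8 and a quaternary ring carbon that carries a methyl group. What is called its class here: steps of two public data sets, computed anew, whose bonds form, break and change in order between the same elements and in the same pattern as this one's.

Now the molecule itself. The reactant is a bicyclic molecule of five ring atoms, four carbons and one oxygen, with a methyl group as its only substituent. A three-membered ring of carbon atoms shares one carbon-carbon bond with a four-membered ring, and that four-membered ring holds O8 and C5. The shared bond joins the quaternary carbon to a methine carbon, and the third atom of the three-membered ring is an unlabelled methylene carbon. O8 is an ether oxygen, bonded to C5 and to that methine carbon.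

One molecule gives two here: a hydrogen molecule leaves the bicycle, and both of its atoms come from C5. C5-H5a and C5-H5b break, H5a-H5b forms, and O8-C5 rises to a double bond. What is new in the bicyclic product is a C5 that bears no hydrogen, drawn with a formal negative charge and doubly bonded to O8, which bears a formal positive charge. The methyl group and the three-membered ring carry none of the bonds that change, and the bonds from C5 and O8 to the rest of the skeleton stay as drawn. At the saddle point, three of the four named atoms, C5, H5a and H5b, form a ring, and O8-C5 lies outside it.

Geometries from B3LYP-D3(BJ)/def2-SVP; on them electronic energies in the gas phase, barriers from the minimum at the reactant end of the path. This step's barrier reads 95.6 kcal/mol at M06-2X/def2-TZVP and 92.9 kcal/mol at ωB97M-V/def2-TZVP, a move by -2.7 kcal/mol. Over 75 steps of the class, computed alike, that change has a median of -2.8 kcal/mol; its middle eight tenths run from -3.0 kcal/mol to -2.5 kcal/mol: this step lies inside that span. Add the class's median to a barrier at M06-2X/def2-TZVP: in eight of ten or more of these steps the sum lay within 0.3 kcal/mol of the barrier at ωB97M-V/def2-TZVP; on a next step of the class allow for as much. For this step too the sum came within the allowance: 92.8 kcal/mol, 0.1 kcal/mol from its barrier at ωB97M-V/def2-TZVP; without the median added the miss is 2.7 kcal/mol; this step is one of the 75 steps counted.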